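Let us start from what is drawn on the board: `COC/[CH:4]=[CH:2]/[CH:9]=[CH2:5].c1coc(C[CH:8]=[O:1])n1>>COC[C@@H:4]1[CH:2]=[CH:9][CH2:5][C@H:8](Cc2ncco2)[O:1]1`. On the left we have a chain of four carbons, C4, C2, C9 and C5. C4 carries a methoxymethyl group and is joined to C2 by a double bond. C5 is a bare methylene end, joined to C9 by a double bond. On the aldehyde, C8 carries a hydrogen and a methylene group, and that methylene leads to a five-membered ring with one oxygen and one nitrogen, attached at the carbon between those two atoms. O1 is the carbonyl oxygen on C8.

The step drawn here, read from left to right, is a hetero-Diels-Alder reaction of a diene with a heterodienophile.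

Reading across the arrow, C5-C8 forms and C4-O1 forms. C9-C2 rises to a double bond. C5-C9 drops to a single bond, C2-C4 drops to a single bond, and C8-O1 drops to a single bond. The product is a six-membered ring of O1, C4, C2, C9, C5 and C8.

The calculation optimises the saddle point and the minima on both sides at B3LYP-D3(BJ)/def2-SVP in the gas phase, and every other level is a single point on those geometries. At the saddle point the reacting atoms form a ring of six atoms, and the shape is endo. How far does the barrier differ from level to level on these structures? And what becomes of the reaction energy?

Unless something else is named, barriers are counted from the separated molecules and given in electronic energy, in the gas phase, at B3LYP-D3(BJ)/def2-SVP.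

We walk through the three levels built on the functional of the geometry, with and without its dispersion term, and then the two built on other functionals. To open the walk, in electronic energy in the gas phase, the change from B3LYP-D3(BJ)/def2-SVP to B3LYP/6-31G(d)//B3LYP-D3(BJ)/def2-SVP raises the barrier, counted from the separated molecules, by 9.6 kcal/mol. Next on the board, in electronic energy in the gas phase, the change from B3LYP-D3(BJ)/def2-SVP to B3LYP-D3(BJ)/6-31G(d)//B3LYP-D3(BJ)/def2-SVP lowers the barrier, counted from the separated molecules, by 1.2 kcal/mol. For the third of this group, in electronic energy in the gas phase, the change from B3LYP-D3(BJ)/def2-SVP to B3LYP-D3(BJ)/def2-TZVP//B3LYP-D3(BJ)/def2-SVP raises the barrier, counted from the separated molecules, by 4.8 kcal/mol. Now the other functionals: in electronic energy in the gas phase, the change from B3LYP-D3(BJ)/def2-SVP to M06-2X/6-31G(d)//B3LYP-D3(BJ)/def2-SVP raises the barrier, counted from the separated molecules, by 1.6 kcal/mol. And for the closing entry, in electronic energy in the gas phase, the change from B3LYP-D3(BJ)/def2-SVP to ωB97M-V/def2-TZVP//B3LYP-D3(BJ)/def2-SVP raises the barrier, counted from the separated molecules, by 6.0 kcal/mol.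

Now we write up the barriers themselves, in the same order, with the geometry's own level at the head: one set of structures, the saddle point and the minima on both sides as optimised at B3LYP-D3(BJ)/def2-SVP, gives a barrier in electronic energy above the separated molecules in the gas phase of 12.1 kcal/mol at B3LYP-D3(BJ)/def2-SVP, 21.7 kcal/mol at B3LYP/6-31G(d), 10.9 kcal/mol at B3LYP-D3(BJ)/6-31G(d), 16.9 kcal/mol at B3LYP-D3(BJ)/def2-TZVP, 13.7 kcal/mol at M06-2X/6-31G(d) and 18.1 kcal/mol at ωB97M-V/def2-TZVP.

We turn to the reaction energies, in the same order again. We start with a reaction energy that comes to -30.2 kcal/mol in electronic energy between the separate, relaxed molecules of the two sides at B3LYP-D3(BJ)/def2-SVP in the gas phase. Beneath it we write a reaction energy that comes to -22.7 kcal/mol in electronic energy between the separate, relaxed molecules of the two sides at B3LYP/6-31G(d)//B3LYP-D3(BJ)/def2-SVP in the gas phase. Next comes a reaction energy that comes to -30.1 kcal/mol in electronic energy between the separate, relaxed molecules of the two sides at B3LYP-D3(BJ)/6-31G(d)//B3LYP-D3(BJ)/def2-SVP in the gas phase. The line after that holds a reaction energy that comes to -22.5 kcal/mol in electronic energy between the separate, relaxed molecules of the two sides at B3LYP-D3(BJ)/def2-TZVP//B3LYP-D3(BJ)/def2-SVP in the gas phase. Then we have a reaction energy that comes to -36.8 kcal/mol in electronic energy between the separate, relaxed molecules of the two sides at M06-2X/6-31G(d)//B3LYP-D3(BJ)/def2-SVP in the gas phase. The closing line holds a reaction energy that comes to -30.9 kcal/mol in electronic energy between the separate, relaxed molecules of the two sides at ωB97M-V/def2-TZVP//B3LYP-D3(BJ)/def2-SVP in the gas phase.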